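Of the bonds to be made and broken in `COC(OC)[C:3]1=[CH:1][CH2:2][C:4](=[O:9])[CH2:7]1>>COC(OC)[C:3]([CH:1]=[CH2:2])=[CH2:7].[C-:4]#[O+:9]`, the broken ones are C2-C4 and C7-C4, and no bond forms between atoms that are unbonded in the reactant. Four further bonds change their order: C2-C1 rises to a double bond, C3-C7 rises to a double bond, C1-C3 drops to a single bond, and C4-O9 rises to a triple bond.

The reactant `COC(OC)[C:3]1=[CH:1][CH2:2][C:4](=[O:9])[CH2:7]1` is a ring ketone. Its five-membered ring runs through C3, C1, C2, C4 and C7. C4 carries the carbonyl oxygen O9, and it stands between the two methylene carbons C2 and C7. C1 and C3 share the ring's one carbon-carbon double bond; C1 bears a hydrogen, and C3 bears a dimethoxymethyl group, a carbon with two methoxy groups and one hydrogen. The two bonds to C4 are alike in kind, each joining the carbonyl carbon to a methylene carbon, yet their surroundings differ: C2 is attached to C1, and C7 is attached to C3, the substituted end of the double bond.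

Removing C4 and O9 opens the ring and leaves a chain of four carbons, C2, C1, C3 and C7. In the product `[CH2:2]=[CH:1][C:3](=[CH2:7])C(OC)OC` that chain is a diene with methylene ends at C2 and C7. The dimethoxymethyl group stays on C3 through the step, and its own bonds stay as drawn. The other product, `[C-:4]#[O+:9]`, is carbon monoxide, made of C4 and O9 alone, with a formal negative charge on C4 and a formal positive charge on O9. One molecule thus gives two. How high is the saddle point on the way from the reactant to the two products?

No structure was relaxed in a solvent: each number there rests on single points at the gas-phase geometries and is set against the gas phase; energies are electronic, at B3LYP-D3(BJ)/def2-SVP, the barrier counted from the minimum at the reactant end of the path; 0.5 kcal/mol or less counts as about the same. The calculation gives a barrier of 53.4 kcal/mol in the gas phase. The conductor-like model raises the barrier by 2.5 kcal/mol in acetonitrile and raises it by 1.4 kcal/mol in toluene. SMD raises the barrier by 4.3 kcal/mol in acetonitrile and raises it by 3.3 kcal/mol in toluene. For toluene SMD leaves the barrier 1.9 kcal/mol above the conductor-like model's, the larger of the two gaps between the models. By charge is meant the IAO charge. The labelled atoms are C1, C2, C3, C4, C7 and O9 as drawn: C2-C4 and C7-C4 break, C2-C1 and C3-C7 rise to a double bond, C1-C3 drops to a single bond, and C4-O9 rises to a triple bond. At the transition state the labelled atoms bear 0.41 e less charge, signs aside, than at the reactant end of the path. Take the 7,221 steps computed alike whose labelled atoms bear over 0.10 e less charge, signs aside, at the transition state: in every 100 of them acetonitrile in the conductor-like model lowers the barrier in 31, leaves it about the same in 37 and raises it in 32; this step is among the 32 with the higher barrier; in SMD acetonitrile raises this step's barrier.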